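Two bonds are at issue in `N#CCS[C:7]([O:3][CH2:6][CH:5]=[CH2:2])=[S:4]>>N#CCS[C:7](=[O:3])[S:4][CH2:2][CH:5]=[CH2:6]`: S4-C2 forms and O3-C6 breaks. The reactant is an open-chain, uncharged molecule built around the thiocarbonyl carbon C7, which has a double bond to S4, a single bond to O3 and a single bond to an unlabelled sulfur. That sulfur bears a cyanomethyl group, whose methylene stands between the sulfur and the cyano group, outside the six reacting atoms. O3 bears the allyl chain: C6 is the methylene joined to O3, C5 is the middle carbon with one hydrogen and no further group, and C2 is the terminal methylene, double-bonded to C5. Neither C6 nor C2 carries a substituent. At the saddle point S4, C7, O3, C6, C5 and C2 form a ring of six atoms, and its shape is a chair. Within this ring, C7-O3 rises to a double bond, S4-C7 drops to a single bond, C6-C5 rises to a double bond and C5-C2 drops to a single bond. In the product, C7 is a carbonyl carbon, S4 bears the allyl chain through C2, and C6 is a terminal methylene.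

For this reaction's class there is a card (a summary in numbers, counted over reactions of one class), made from 33 reactions that we computed ourselves; as drawn, each is a [3,3] rearrangement of an O-allylic thiono compound to the S-allylic thiolo compound, drawn as one step; without exception they start from an O-allyl S-methyl xanthate or an O-allyl N,N-dimethylthionocarbamate with a group on the middle carbon of the allyl part, or an O-allyl thionoester or xanthate whose allyl part bears no group; where a reaction has more than one path, the card counts the one that passes through a chair-shaped saddle point. At ωB97M-V/def2-TZVP//B3LYP-D3(BJ)/def2-SVP in the gas phase, all energies are electronic; a barrier counts from the minimum at the reactant end of the path. Half of the card's barriers lie under 24.8 kcal/mol, half over it; the middle eight tenths reach from 19.8 kcal/mol to 27.2 kcal/mol. For a member left out, the estimate by the others' median lies 2.9 kcal/mol from its calculated barrier on the mean; it comes within two kcal/mol for 55% of the members. For this reaction the estimate, the median of the other members, is 24.7 kcal/mol. Computed, this reaction's barrier comes to 26.1 kcal/mol. Among the card's barriers this one lies inside the span that holds eight of ten. By 1.4 kcal/mol the estimate is too low: a miss smaller than the card's mean error, 2.9 kcal/mol. At the saddle point, in eight of ten of the card's reactions S4-C2 measures between 2.57 Å and 2.71 Å; the card's estimate is 2.64 Å, the calculated length 2.73 Å; in eight of ten of the card's reactions O3-C6 measures between 1.90 Å and 1.92 Å; the card's estimate is 1.91 Å, the calculated length 1.90 Å.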